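`C[C:3]1=[C:1](C)[C@H:9](c2ccoc2)[C:5]1=O`

The bond that has to be broken here is C5-C9, in this reaction: `C[C:3]1=[C:1](C)[C@H:9](c2ccoc2)[C:5]1=O>>C[C:3](/[C:1](C)=[CH:9]\c1ccoc1)=[C:5]=O`. As drawn, from left to right, this step is an electrocyclic ring opening of a cyclobutenone to a vinylketene. On the left stands a four-membered ring of four carbons, C1, C3, C5 and C9. C1 and C3 share the ring's double bond, and each of them carries a methyl group. C5 is the carbonyl carbon, with its oxygen outside the ring, and it is bonded to C3 and to C9. C9 is the one saturated ring carbon: it carries a hydrogen and a furan ring, attached through a beta carbon of the furan, and it is a stereocentre as drawn. The furan ring and both methyl groups take no part in the bond changes. C5-C9 is the one bond that breaks, and this opens the ring. No bond forms between atoms that were apart on the left. The remaining changes lie along the chain of carbons that stays: C1-C9 rises to a double bond, C3-C1 drops to a single bond, and C5-C3 rises to a double bond. What is new on the right is an open chain with two new double bonds. C5 now has double bonds to C3 and to its oxygen, and C9 has a double bond to C1 while bearing its hydrogen and the furan ring. As drawn, C3 and the furan ring stand cis across the C1-C9 double bond. Geometries from B3LYP-D3(BJ)/def2-SVP; on them electronic energies in the gas phase, barriers from the minimum at the reactant end of the path. Between B3LYP-D3(BJ)/def2-SVP and ωB97M-V/def2-TZVP this step's barrier moves by +4.2 kcal/mol: from 28.0 kcal/mol to 32.2 kcal/mol. That move has a median of +4.1 kcal/mol in its class (91 steps computed alike) and runs from +2.9 kcal/mol to +5.2 kcal/mol in eight of ten: this step lies inside that span. For a next step of this class computed alike: add the class's median to the barrier at B3LYP-D3(BJ)/def2-SVP and allow for 1.2 kcal/mol: so near the sum came to the barrier at ωB97M-V/def2-TZVP in eight of ten or more of these steps. For this step the sum is 32.1 kcal/mol and the barrier at ωB97M-V/def2-TZVP 32.2 kcal/mol: 0.1 kcal/mol apart, within the allowance.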